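How high is the barrier of this step, and from where is it counted?

Let us read the drawing first: `Cl[C:4]([CH:8]=[CH2:1])=[CH2:2].c1cncc(C[CH:6]=[O:5])c1>>Cl[C:4]1=[CH:8][CH2:1][O:5][C@H:6](Cc2cccnc2)[CH2:2]1`. In `[CH2:1]=[CH:8][C:4](=[CH2:2])Cl` a chlorine sits on C4, and C4 carries the methylene end C2 as well as the vinyl group made of C8 and C1. In `[O:5]=[CH:6]Cc1cccnc1` the aldehyde carbon C6 holds O5 and a methylene group leading to a pyridine ring. Two bonds form, C2-C6 and C1-O5. C4-C8 rises to a double bond. C2-C4 drops to a single bond, C8-C1 drops to a single bond and C6-O5 drops to a single bond. The step drawn here, read from left to right, is a hetero-Diels-Alder reaction of a diene with a heterodienophile.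

What might one say from these structures alone? The forecaster reasoned that a carbonyl group was a poor partner for an unactivated diene. The forecaster argued that the carbon-oxygen double bond was strong and that the aldehyde carried no electron-withdrawing group. The chlorine was thought to be only a weak modulator of the diene orbitals. The barrier should be hard to cross without a Lewis acid. For the energy of the whole step, the forecaster reasoned that one carbon-carbon and one carbon-oxygen pi bond were traded for two sigma bonds. The forecaster judged the carbonyl part of that trade less favourable than an all-carbon exchange, so the step should release a limited amount of energy.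

For the numbers, unless the sentence names something else, read every energy as electronic energy at ωB97M-V/def2-TZVP on geometries from B3LYP-D3(BJ)/def2-SVP in the gas phase and every barrier as measured from the separated molecules. The calculation finds a barrier that comes to 23.5 kcal/mol in electronic energy above the separated molecules at ωB97M-V/def2-TZVP//B3LYP-D3(BJ)/def2-SVP in the gas phase. The blind forecast of 37.0 kcal/mol for the barrier in electronic energy above the separated molecules at ωB97M-V/def2-TZVP//B3LYP-D3(BJ)/def2-SVP in the gas phase was 13.5 kcal/mol too high.

The count can also start at the minimum on the reactant end, where the path shows a barrier that comes to 26.6 kcal/mol in electronic energy above the complex of the two partners at ωB97M-V/def2-TZVP//B3LYP-D3(BJ)/def2-SVP in the gas phase. Counted from the complex of the two partners the barrier in electronic energy at B3LYP-D3(BJ)/def2-SVP in the gas phase is 4.9 kcal/mol higher than counted from the separated molecules. The depth of the complex is no sharp number here: in a double-zeta basis close partners borrow each other's basis functions, and that lowers both the complex and the transition state by a few kcal/mol against the separated molecules.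

Now let us keep the geometries and change the method. Level after level on the same structures (the saddle point and the minima on both sides, from B3LYP-D3(BJ)/def2-SVP), the barrier in electronic energy above the separated molecules in the gas phase reads 17.4 kcal/mol at B3LYP-D3(BJ)/def2-SVP, 21.9 kcal/mol at B3LYP-D3(BJ)/def2-TZVP, 22.3 kcal/mol at M06-2X/6-311+G(d,p), 23.3 kcal/mol at ωB97X-D/6-311+G(d,p) and 23.5 kcal/mol at ωB97M-V/def2-TZVP. Step by step now: set against B3LYP-D3(BJ)/def2-SVP, B3LYP-D3(BJ)/def2-TZVP//B3LYP-D3(BJ)/def2-SVP raises the barrier, counted from the separated molecules, by 4.5 kcal/mol; both barriers are in electronic energy in the gas phase. Next in line, set against B3LYP-D3(BJ)/def2-SVP, M06-2X/6-311+G(d,p)//B3LYP-D3(BJ)/def2-SVP raises the barrier, counted from the separated molecules, by 4.9 kcal/mol; both barriers are in electronic energy in the gas phase. And for the remaining level, set against B3LYP-D3(BJ)/def2-SVP, ωB97X-D/6-311+G(d,p)//B3LYP-D3(BJ)/def2-SVP raises the barrier, counted from the separated molecules, by 5.9 kcal/mol; both barriers are in electronic energy in the gas phase.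

The step ends in the ring of `ClC1=CCO[C@H](Cc2cccnc2)C1`. The path closes with a -24.3 kcal/mol reaction energy in electronic energy between the minima at the two ends of the path at ωB97M-V/def2-TZVP//B3LYP-D3(BJ)/def2-SVP in the gas phase. A second reading is a -22.6 kcal/mol reaction energy in electronic energy between the minima at the two ends of the path at B3LYP-D3(BJ)/def2-SVP in the gas phase. Next comes a -29.9 kcal/mol reaction energy in electronic energy between the separate, relaxed molecules of the two sides at ωB97M-V/def2-TZVP//B3LYP-D3(BJ)/def2-SVP in the gas phase. The blind forecast of -17.0 kcal/mol for the reaction energy in electronic energy between the separate, relaxed molecules of the two sides at ωB97M-V/def2-TZVP//B3LYP-D3(BJ)/def2-SVP in the gas phase was 12.9 kcal/mol too high.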